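The question is what the step `Fc1cccc(CC[S@@H+:5][SiH2-:1])c1>>Fc1cccc(CC[S:5][SiH3:1])c1` does to its bonds and how high its barrier is. On the left, S5 has three partners: H5, Si1 and a methylene carbon of a two-carbon chain that ends at a benzene ring with a fluorine meta to the chain. S5 bears a formal positive charge. Si1, its neighbour, bears a formal negative charge and two hydrogens. The step drawn here, read from left to right, is a shift of a hydrogen from sulfur to silicon in the Lewis adduct of a silylene with a single thiol molecule, the second half of the insertion into the S-H bond, computed in the gas phase. One bond forms and one breaks as drawn: Si1-H5 forms and S5-H5 breaks. H5 passes from S5 to Si1, the atom directly bonded to S5 in the reactant. The product is neutral, with both formal charges gone. In it, S5 has two bonds, one to Si1 and one to the chain carbon, while Si1 has four, to S5 and to three hydrogens, the former H5 among them. The formal charges also give the lone pairs: Si1 has one in the reactant and none in the product, and S5 has one in the reactant and two in the product. All barriers rest on electronic energies from B3LYP-D3(BJ)/def2-SVP; barriers are heights above the reactant at its lowest located minimum; no structure was relaxed in a solvent model: each such model acts on the gas-phase geometries as they are. For this step the calculation gives a barrier of 15.7 kcal/mol in the gas phase and of 19.9 kcal/mol in a conductor-like polarizable continuum model of acetonitrile: a change of +4.2 kcal/mol. With 141 steps of this class counted, the barrier shifts by a median of +3.7 kcal/mol, in eight of ten steps by +2.8 kcal/mol to +4.6 kcal/mol; this step, itself counted, lies within that span. As for a further step of this class, add 3.7 kcal/mol to the value in the gas phase, and the result estimates that step's barrier in the conductor-like model of acetonitrile; that estimate has a margin of 0.9 kcal/mol (so far does the span reach from its median); what the margin covers is the shift's spread among the counted steps, not a model's error. On the present step 15.7 kcal/mol plus 3.7 kcal/mol comes out at 19.4 kcal/mol, while the conductor-like model of acetonitrile gives 19.9 kcal/mol; the two lie 0.5 kcal/mol apart, inside the margin; without the 3.7 kcal/mol of the rule the gap is 4.2 kcal/mol.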